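At the reactant end of the path stand two molecules, and a sceptic begins by asking what is joined to what. The reaction as drawn is `C/[CH:6]=[N:1]\O.C=[N:7][C:5](=C)C>>C=[N:7][CH:6](C)[N:1](O)[C:5](=C)C`. In `C/[CH:6]=[N:1]\O`, C6 carries a methyl group and a double bond to N1, and N1 carries the hydroxyl group. In `C=[N:7][C:5](=C)C`, N7 has a double bond to a methylene carbon and a single bond to C5, and C5 carries a methyl group and a methylene end.

Now read across the arrow. On the right, N7 is bonded to C6, and N1 is bonded to C5 and to C6, and it still holds its hydroxyl group. Two bonds form, N7-C6 and C5-N1. One breaks, C5-N7. C6-N1 drops to a single bond. In the calculation the reacting atoms form a ring of four atoms at the transition state.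

None of that says how the change runs, so what has to be known? Where on the path does the transition state lie? How high is it? Do N7-C6, C5-N1 and C5-N7 change together, or one after the other?

Every number needs its terms stated. The level is B3LYP-D3(BJ)/def2-SVP in the gas phase and the energies are given in electronic energy, unless something else is named; a barrier is counted from the complex of the two partners. Bond orders are Wiberg bond orders in the IAO basis.

The three bonds to inspect on the climb are N7-C6, C5-N1 and C5-N7, each with its length and bond order. For these three, at 49% of the stretch of the path in which the bonds change the electronic energy at B3LYP-D3(BJ)/def2-SVP in the gas phase is 58.0 kcal/mol above the complex of the two partners, with N7-C6 at 1.51 Å (bond order 0.87), C5-N1 at 2.14 Å (0.23), C5-N7 at 1.53 Å (0.87).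

Where, then, is the summit of this climb? The transition state lies at 61% of the stretch of the path in which the bonds change. Does that place lean toward either end of the change? Judged by how far the bond changes have come, the transition state is central.

How high is the summit? The saddle point has a barrier in electronic energy above the complex of the two partners at B3LYP-D3(BJ)/def2-SVP in the gas phase that comes to 62.9 kcal/mol. Right beside it stands a barrier in electronic energy above the complex of the two partners at ωB97M-V/def2-TZVP//B3LYP-D3(BJ)/def2-SVP in the gas phase that comes to 64.7 kcal/mol.

Now the sequence: does N7-C6 go with the two bonds at C5, or does something run ahead? Along the path C5-N1 lags behind N7-C6, and along the path C5-N7 lags behind N7-C6. A sceptic wants this in figures too: where does each of the three reach the midpoint of its change? N7-C6 reaches half of its change at 21% of the stretch of the path in which the bonds change, C5-N1 reaches half of its change at 64% of that stretch, and C5-N7 reaches half of its change at 66% of that stretch. And the two bonds at C5, the one forming and the one breaking? Along the path C5-N1 and C5-N7 change together. Does the path pause anywhere on the way? The path runs in one stage.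

Past the saddle point, the same three bonds are the ones to read again. At 74% of the stretch of the path in which the bonds change the electronic energy at B3LYP-D3(BJ)/def2-SVP in the gas phase is 55.6 kcal/mol above the complex of the two partners, with N7-C6 at 1.45 Å (bond order 0.97), C5-N1 at 1.78 Å (0.73), C5-N7 at 1.85 Å (0.36). At 74% of that stretch the path is not yet at its end: the energy there lies 56.1 kcal/mol above the minimum at the product end of the path. The calculation gives a reaction energy of -0.5 kcal/mol in electronic energy between the minima at the two ends of the path at B3LYP-D3(BJ)/def2-SVP in the gas phase.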